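I look at the drawing first: `C=C/[CH:8]=[N+:1](\C)[CH2-:6].COC[CH:5]=[CH2:3]>>C=C[C@@H:8]1[N:1](C)[CH2:6][CH2:3][C@@H:5]1COC`. C8 carries a vinyl group and sits next to N1. N1 carries a methyl group and a formal plus charge. C6 is a bare methylene end with a formal minus charge. On the other molecule, C5 carries the methoxymethyl chain and C3 is a terminal methylene end. Partner A is `C=C/[CH:8]=[N+:1](/[CH2-:6])C`, which bears N1, C6 and C8, and partner B is `[CH2:3]=[CH:5]COC`, which bears C3 and C5. The step drawn here, read from left to right, is a 1,3-dipolar cycloaddition of an azomethine ylide to an alkene.

I take the bonds next. C8-C5 forms. C6-C3 forms. C5-C3 drops to a single bond, and C8-N1 drops to a single bond. So the product carries a ring of five atoms: C8, N1, C6, C3 and C5.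

What could one foresee from this? The forecaster reasoned that the side chain on C5 would neither withdraw nor strongly donate. It reasoned that the alkene would be unactivated, with a wider frontier-orbital gap. The forecaster expected a barrier above those of activated partners. The forecaster argued that C6 would be the more nucleophilic end of partner A. It thought that the vinyl group on C8 would spread charge away from that end. The forecaster assumed that terminal C3 would accept attack most easily. It reasoned that the groups on C8 and C5 would resist their mutual approach. The forecaster expected C6-C3 to be further along than C8-C5 at the transition state. It expected the C6-C3 distance to be the shorter of the two.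

Now I go to the saddle point. What are the two forming distances there? The optimised structure has lengths of 2.58 Å for C8-C5 and 2.31 Å for C6-C3 at the transition state. For C8-C5, the forecast of 2.42 Å for C8-C5 proved 0.16 Å too short. The forecast of 2.20 Å for C6-C3 proved 0.11 Å too short, which counts as a hit.

I need a measure of bonding next. Charges are IAO charges and bond orders are Wiberg bond orders in the IAO basis, at B3LYP-D3(BJ)/def2-SVP. The forming bonds show a C8-C5 bond order of 0.21 at the transition state and a C6-C3 bond order of 0.32. The blind forecast that C6-C3 would be further along than C8-C5 at the transition state has the numbers leaning in its favour: they put C6-C3 ahead, though not by enough on every measure for a firm call. The two forming bonds have made 25% of their change in bond order on average at the transition state. The saddle point is early. In the old skeleton I find a C8-N1 bond order of 1.27 at the transition state, a C5-C3 bond order of 1.63 and an N1-C6 bond order of 1.32.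

Which way does charge move? Partner A has given up 0.11 e of charge at the transition state, and partner B has taken up 0.11 e of charge at the transition state.

Now I turn to energies. Unless something else is named, barriers are counted from the complex of the two partners and given in free energy (harmonic, 1 M), in the gas phase, at ωB97M-V/def2-TZVP//B3LYP-D3(BJ)/def2-SVP. What does it cost to bend each partner into shape? The electronic distortion energy of partner A at B3LYP-D3(BJ)/def2-SVP in the gas phase, 6.6 kcal/mol, and that of partner B, 6.3 kcal/mol, are about the same. Their contact brings an electronic interaction energy of -19.1 kcal/mol between the two distorted partners at the transition state at B3LYP-D3(BJ)/def2-SVP in the gas phase.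

How high is the climb, then? The calculation arrives at an 8.0 kcal/mol barrier in free energy (harmonic, 1 M) above the complex of the two partners at ωB97M-V/def2-TZVP//B3LYP-D3(BJ)/def2-SVP in the gas phase. The blind forecast of 23.0 kcal/mol for the barrier in free energy (harmonic, 1 M) above the complex of the two partners at ωB97M-V/def2-TZVP//B3LYP-D3(BJ)/def2-SVP in the gas phase proved 15.0 kcal/mol too high.

Is there an intermediate on the way? The path has a single stage. Where does the step end? It ends with a reaction energy of -50.5 kcal/mol in free energy (harmonic, 1 M) between the minima at the two ends of the path at ωB97M-V/def2-TZVP//B3LYP-D3(BJ)/def2-SVP in the gas phase.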